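`CC(=O)c1co[c:5]([N:8]=[N+:2]=[N-:6])[n:9]1`

Look at the drawing first. The reactant has one five-membered ring, with an oxygen and a nitrogen in it. C5 sits between that ring oxygen and the ring nitrogen N9, and it carries the azide group through N8. The acetyl group stands on the ring carbon next to N9. You can see the whole step here: `CC(=O)c1co[c:5]([N:8]=[N+:2]=[N-:6])[n:9]1>>CC(=O)c1co[c:5]2[n:8][n:2][n:6][n:9]12`. The step drawn here, read from left to right, is an azide-tetrazole ring closure. Which bond must form? N9-N6 forms, and the product holds two five-membered rings sharing an edge.

What would a forecaster make of this from the structures alone? The forecaster reasoned that N9 would have to donate its lone pair to N6. It reasoned that the acetyl group would pull electron density away from N9. The forecaster also judged that the ring oxygen would make N9 a weaker donor. It expected a barrier raised by that weaker donation. The forecaster expected the product to lie above the azide, since the azide form would keep its conjugation and the polar product would get no help in the gas phase.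

So how high is the climb? Barriers are counted from the reactant at its lowest located minimum; unless something else is named they are given in electronic energy, in the gas phase, at ωB97M-V/def2-TZVP//B3LYP-D3(BJ)/def2-SVP. For the saddle point, the calculation gives a barrier in electronic energy above the reactant at its lowest located minimum at ωB97M-V/def2-TZVP//B3LYP-D3(BJ)/def2-SVP in the gas phase that comes to 28.2 kcal/mol. On that climb, the blind forecast of 24.0 kcal/mol for the barrier in electronic energy above the reactant at its lowest located minimum at ωB97M-V/def2-TZVP//B3LYP-D3(BJ)/def2-SVP in the gas phase came out 4.2 kcal/mol too low.

Now change the kind of energy, one term at a time. With zero-point energy included you arrive at a barrier in electronic energy with zero-point energy above the reactant at its lowest located minimum at ωB97M-V/def2-TZVP//B3LYP-D3(BJ)/def2-SVP in the gas phase that comes to 27.7 kcal/mol. Enthalpy comes next, with a barrier in enthalpy above the reactant at its lowest located minimum at ωB97M-V/def2-TZVP//B3LYP-D3(BJ)/def2-SVP in the gas phase that comes to 27.1 kcal/mol. What is the free energy of activation? It is the quantity that governs the rate of the step. The harmonic treatment gives a barrier in free energy (harmonic, 1 atm) above the reactant at its lowest located minimum at ωB97M-V/def2-TZVP//B3LYP-D3(BJ)/def2-SVP in the gas phase that comes to 28.6 kcal/mol. Treat the low modes after Grimme and you find a barrier in free energy (low modes after Grimme, 1 atm) above the reactant at its lowest located minimum at ωB97M-V/def2-TZVP//B3LYP-D3(BJ)/def2-SVP in the gas phase that comes to 28.4 kcal/mol. Change the standard state and the harmonic treatment gives a barrier in free energy (harmonic, 1 M) above the reactant at its lowest located minimum at ωB97M-V/def2-TZVP//B3LYP-D3(BJ)/def2-SVP in the gas phase that comes to 28.6 kcal/mol. The low-mode treatment on that same standard state has a barrier in free energy (low modes after Grimme, 1 M) above the reactant at its lowest located minimum at ωB97M-V/def2-TZVP//B3LYP-D3(BJ)/def2-SVP in the gas phase that comes to 28.4 kcal/mol.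

Now keep the geometries and change the level. The barrier in electronic energy above the reactant at its lowest located minimum in the gas phase, always with the saddle point and the minima on both sides as optimised at B3LYP-D3(BJ)/def2-SVP, comes to 30.5 kcal/mol at B3LYP-D3(BJ)/def2-SVP, 29.8 kcal/mol at M06-2X/6-31G(d), 28.8 kcal/mol at PBE0-D3(BJ)/def2-TZVP and 28.2 kcal/mol at ωB97M-V/def2-TZVP. Set against B3LYP-D3(BJ)/def2-SVP, M06-2X/6-31G(d)//B3LYP-D3(BJ)/def2-SVP moves the barrier, counted from the reactant at its lowest located minimum, by 0.7 kcal/mol, which counts as about the same, both in electronic energy in the gas phase. Set against B3LYP-D3(BJ)/def2-SVP, PBE0-D3(BJ)/def2-TZVP//B3LYP-D3(BJ)/def2-SVP lowers the barrier, counted from the reactant at its lowest located minimum, by 1.7 kcal/mol, both in electronic energy in the gas phase.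

And what of a surrounding medium? Going from the gas phase to a conductor-like polarizable continuum model of toluene at B3LYP-D3(BJ)/def2-SVP, in electronic energy, moves the barrier, counted from the reactant at its lowest located minimum, by 0.2 kcal/mol, which counts as about the same. Going from the gas phase to the SMD (solvation model based on density) continuum model of toluene at B3LYP-D3(BJ)/def2-SVP, in electronic energy, lowers the barrier, counted from the reactant at its lowest located minimum, by 1.2 kcal/mol. Going from the gas phase to a conductor-like polarizable continuum model of acetonitrile at B3LYP-D3(BJ)/def2-SVP, in electronic energy, moves the barrier, counted from the reactant at its lowest located minimum, by 0.5 kcal/mol, which counts as about the same. Going from the gas phase to the SMD (solvation model based on density) continuum model of acetonitrile at B3LYP-D3(BJ)/def2-SVP, in electronic energy, lowers the barrier, counted from the reactant at its lowest located minimum, by 1.7 kcal/mol.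

Where does the step lead? The path has a reaction energy of 10.6 kcal/mol in electronic energy between the minima at the two ends of the path at ωB97M-V/def2-TZVP//B3LYP-D3(BJ)/def2-SVP in the gas phase. The geometry's own level gives a reaction energy of 16.4 kcal/mol in electronic energy between the minima at the two ends of the path at B3LYP-D3(BJ)/def2-SVP in the gas phase. The two molecules show a reaction energy of 10.6 kcal/mol in electronic energy between the separate, relaxed molecules of the two sides at ωB97M-V/def2-TZVP//B3LYP-D3(BJ)/def2-SVP in the gas phase. The blind forecast of 3.0 kcal/mol for the reaction energy in electronic energy between the separate, relaxed molecules of the two sides at ωB97M-V/def2-TZVP//B3LYP-D3(BJ)/def2-SVP in the gas phase came out 7.6 kcal/mol too low.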